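`COC(=O)[c:7]1c(=O)o[cH:1][cH:2][cH:9]1.C=CC[CH:6]=[CH2:3]`

The structures as drawn put a methyl ester group on C7 and a lone hydrogen on C1, with an allyl group on C6 and a terminal methylene at C3: `COC(=O)[c:7]1c(=O)o[cH:1][cH:2][cH:9]1.C=CC[CH:6]=[CH2:3]>>C=CC[C@@H:6]1[C@@H:1]2OC(=O)[C@@:7](C(=O)OC)([CH:9]=[CH:2]2)[CH2:3]1`. The step drawn here, read from left to right, is a Diels-Alder reaction of a 2-pyrone with an alkene.

The pyrone `COC(=O)[c:7]1[cH:9][cH:2][cH:1]oc1=O` is a six-membered ring made up of C7, the lactone carbonyl carbon, the ring oxygen, C1, C2 and C9. The lactone carbonyl carbon stands beside C7 and the ring oxygen beside C1, so each end of the carbon chain C7, C9, C2, C1 has a neighbour from the lactone unit. C2 and C9 each carry one hydrogen. The alkene `C=CC[CH:6]=[CH2:3]` has two carbon-carbon double bonds, separated by one methylene group. The one between C3 and C6 reacts; the other stays as drawn, at the end of the allyl group on C6.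

Two bonds form: C7-C3 joins the ester-bearing carbon to the methylene end, and C1-C6 joins the oxygen-bearing carbon to the allyl-bearing carbon. C3-C6 drops to a single bond. In the pyrone ring, C7-C9 drops to a single bond, as does C2-C1, and C9-C2 rises to a double bond. New in the product `C=CC[C@H:6]1[CH2:3][C@:7]2(C(=O)OC)[CH:9]=[CH:2][C@H:1]1OC2=O` is a six-membered carbocycle of C7, C9, C2, C1, C6 and C3, bridged between C1 and C7 by the intact lactone unit. C7 is now a quaternary carbon bearing the ester group, and C1 bears the ring oxygen, C6 and one hydrogen.

Barriers from the separated molecules, in electronic energy, in the gas phase, on geometries optimised at B3LYP-D3(BJ)/def2-SVP. At M06-2X/def2-TZVP this step's barrier is 19.7 kcal/mol, at ωB97M-V/def2-TZVP 19.8 kcal/mol: a move by +0.1 kcal/mol. The class's own record, 31 steps computed alike: a median move of 0.0 kcal/mol, eight of ten from -0.4 kcal/mol to +0.5 kcal/mol: this step lies inside that span. The class's median move, 0.0 kcal/mol, is small: what counts on a next step of this class computed alike is the allowance: the barrier at M06-2X/def2-TZVP with the median added came within 0.5 kcal/mol of the barrier at ωB97M-V/def2-TZVP in eight of ten or more of these steps. Tried on this step: 19.7 kcal/mol expected, 19.8 kcal/mol found at ωB97M-V/def2-TZVP: off by 0.1 kcal/mol, inside the allowance.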